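`[H]/[C-:2]=[N+:1](\C)[C:3]#N`

Let us take today's step from its bonds: C2-C3 forms and N1-C3 breaks. That is the whole bookkeeping of made and broken bonds, and you can read it straight off the labelled reaction `[H]/[C-:2]=[N+:1](\C)[C:3]#N>>C/[N:1]=[CH:2]/[C:3]#N`.

Look at the reactant `[H]/[C-:2]=[N+:1](\C)[C:3]#N`. Where does the cyano group sit? Its carbon, C3, is attached to N1, which carries a formal positive charge and also a methyl group. Next to N1 stands C2, which bears one hydrogen and a formal negative charge. Now look at the product `C/[N:1]=[CH:2]/[C:3]#N`. The cyano group sits on C2, the methyl group is still on N1, and the formal charges are gone. So the cyano carbon has moved from one atom to its direct neighbour.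

What does the saddle point look like for such a move? C3 has to be in contact with the atom it leaves and the atom it joins, and these two are themselves bonded; at the saddle point the reacting atoms N1, C2 and C3 form a ring of three atoms.

Now to the energies, and you need a convention before you hear any of them: unless something else is named, an energy here is an electronic energy at B3LYP-D3(BJ)/def2-SVP in the gas phase, and a barrier is counted from the minimum at the reactant end of the path. The saddle point and the minima on both sides of it were optimised at that level; every other level you will meet is a single point on those same structures.

How high is the climb from the reactant minimum, and what lies at the other end of the path? For the climb, the calculation finds a 35.0 kcal/mol barrier in electronic energy above the minimum at the reactant end of the path at B3LYP-D3(BJ)/def2-SVP in the gas phase. For the whole step it gives a reaction energy in electronic energy between the minima at the two ends of the path at B3LYP-D3(BJ)/def2-SVP in the gas phase that comes to -51.7 kcal/mol.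

What does the dispersion term contribute? Leave it out and you obtain a 34.7 kcal/mol barrier in electronic energy above the minimum at the reactant end of the path at B3LYP/def2-SVP//B3LYP-D3(BJ)/def2-SVP in the gas phase. Put as a difference, at B3LYP-D3(BJ)/def2-SVP, in electronic energy, the D3(BJ) dispersion term moves the barrier, counted from the minimum at the reactant end of the path, by 0.2 kcal/mol, which counts as about the same. For the whole step you then have a reaction energy in electronic energy between the minima at the two ends of the path at B3LYP/def2-SVP//B3LYP-D3(BJ)/def2-SVP in the gas phase that comes to -52.3 kcal/mol.

Which number does the next level on our list return? Here the single points yield a 37.6 kcal/mol barrier in electronic energy above the minimum at the reactant end of the path at M06-2X/def2-TZVP//B3LYP-D3(BJ)/def2-SVP in the gas phase. Against the geometry's own level, going from B3LYP-D3(BJ)/def2-SVP to M06-2X/def2-TZVP//B3LYP-D3(BJ)/def2-SVP, in electronic energy in the gas phase, raises the barrier, counted from the minimum at the reactant end of the path, by 2.6 kcal/mol. For the two ends of the path you get a reaction energy in electronic energy between the minima at the two ends of the path at M06-2X/def2-TZVP//B3LYP-D3(BJ)/def2-SVP in the gas phase that comes to -50.2 kcal/mol.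

One level remains. What does it say about the same three structures? The computed result is a 38.8 kcal/mol barrier in electronic energy above the minimum at the reactant end of the path at ωB97M-V/def2-TZVP//B3LYP-D3(BJ)/def2-SVP in the gas phase. Along with it comes a reaction energy in electronic energy between the minima at the two ends of the path at ωB97M-V/def2-TZVP//B3LYP-D3(BJ)/def2-SVP in the gas phase that comes to -50.1 kcal/mol. And for the difference you write into your notes, going from B3LYP-D3(BJ)/def2-SVP to ωB97M-V/def2-TZVP//B3LYP-D3(BJ)/def2-SVP, in electronic energy in the gas phase, raises the barrier, counted from the minimum at the reactant end of the path, by 3.9 kcal/mol.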